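Which bonds have to change in `c1c([O-])c(ccc1[N+:1]([O-:6])=O)N/C=C1\C(=NN(C1=S)c1ccccc1)C.[CH3:3][Cl:9]>>C1(/C(=C\Nc2ccc(cc2[O-])[N+:1]([O:6][CH3:3])=O)C(N(N=1)c1ccccc1)=S)C.[Cl-:9]`? O6-C3 has to form and C3-Cl9 has to break. The change drawn is a substitution of halide by an anion.

What is attached to the reacting atoms? In the reactants, O6 is an oxygen of the nitro group of the substrate. It is bonded to N1 and bears a formal negative charge, while N1 bears a formal positive one. The same benzene ring carries a second oxygen with a formal negative charge, and the drawn reaction leaves that oxygen untouched. C3 is the carbon of the chloromethane, with three hydrogens and Cl9 on it. In the product, C3 is bonded to O6, N1 keeps its formal positive charge, and Cl9 stands alone as an anion.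

What has to be known next is the shape of the saddle point: how far apart are O6, C3 and Cl9 there? The saddle point shows lengths of 1.72 Å for O6-C3 and 2.53 Å for C3-Cl9 at the transition state. For comparison, the computation shows C3-Cl9 at 1.79 Å at the reactant end and O6-C3 measuring 1.50 Å at the product end.

Distances alone do not say how much bonding is present, and a second question remains open. For that question, GFN2-xTB gave both the charges and the Wiberg bond orders. The transition state has O6-C3 with a bond order of 0.64 in the transition state and C3-Cl9 with a bond order of 0.20.

N1-O6 is drawn as a single bond on both sides, so the drawing is silent on it. What does the calculation say? It finds N1-O6 with a bond order of 1.17.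

Which partner supplies the electrons? The substrate has given up charge at the transition state, and the chloromethane has taken up charge at the saddle point.

How high is the barrier? Here, numbers mean gas-phase free energy (low modes after Grimme, at 298 K and 1 atm), measured from the partners' complex, where nothing else is named. The neural network potential OrbMol v2 gave geometries and energies. The calculation returns a barrier of 41.4 kcal/mol. One initial conformer underlies the barrier. The potential imitates ωB97M-V with def2-TZVPD.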